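What happens to the chain of carbons in this step, and how high is its barrier?

Start with the groups at the two carbons where the hydrogen is lost and gained, in `Oc1ccc(/[C:11]([CH:1]=[CH2:3])=[CH:6]/[CH:9]=[CH:8]\[CH3:2])cc1>>Oc1ccc([C:11](=[CH:1]/[CH3:3])/[CH:6]=[CH:9]\[CH:8]=[CH2:2])cc1`. C2 is a methyl group on C8, and H2 is one of its three hydrogens. C3 is a terminal methylene group on C1. Between C8 and C1 stand C9, C6 and C11, and C11 carries a para-hydroxyphenyl group, two bonds from C3 and four bonds from C2.

As drawn, from left to right, this step is a [1,7]-sigmatropic hydrogen shift.

The reactant is a conjugated triene with the methyl group at one terminus. Its double bonds as drawn are C1-C3, C6-C11 and C8-C9, and they alternate with the single bonds C11-C1, C9-C6 and C2-C8. Count along the chain from C2 to C3, both ends included, and you reach seven carbons. Two bonds to H2 are involved: H2-C2 breaks and H2-C3 forms. The carbon skeleton answers in the same step. C2-C8 rises to a double bond, C9-C6 rises to a double bond and C11-C1 rises to a double bond. C8-C9 drops to a single bond, C6-C11 drops to a single bond and C1-C3 drops to a single bond. No bond of the six-membered ring or of its hydroxyl group appears among the changes. In the product C3 is a methyl group that bears the former H2, C2 is a terminal methylene group, and C11 keeps its ring and is doubly bonded to C1.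

The geometries come from B3LYP-D3(BJ)/def2-SVP; the barriers, electronic energies in the gas phase, count from the reactant at its lowest located minimum. Between B3LYP/def2-SVP and B3LYP-D3(BJ)/def2-SVP this step's barrier moves by -2.0 kcal/mol: from 23.8 kcal/mol to 21.8 kcal/mol. Of its class 210 steps are computed alike: for them that move has a median of -2.5 kcal/mol, and eight of ten lie between -4.8 kcal/mol and -1.0 kcal/mol: this step lies inside that span. In eight of ten or more of these steps the class's median, added to the barrier at B3LYP/def2-SVP, gave the barrier at B3LYP-D3(BJ)/def2-SVP to within 2.3 kcal/mol: on a next step of the class computed alike allow for that much. This step's own sum, 21.3 kcal/mol, misses its barrier at B3LYP-D3(BJ)/def2-SVP by 0.5 kcal/mol: within the allowance; without the median added the miss is 2.0 kcal/mol; this step is itself among the 210 steps counted.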